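`CC(=O)[C:8]1=[CH:3][C@@H:2](c2ccccc2)[N:1]=[N:7][CH2:4]1`

The bonds to settle are C2-N1 and C4-N7, and both break on the way through `CC(=O)[C:8]1=[CH:3][C@@H:2](c2ccccc2)[N:1]=[N:7][CH2:4]1>>CC(=O)[C:8](/[CH:3]=[CH:2]\c1ccccc1)=[CH2:4].[N:1]#[N:7]`. As drawn, no new pair of atoms gets joined. The drawn ring has six members: N1, N7, C4, C8, C3 and C2. C2 carries the phenyl group. C8 carries the acetyl group. With C2-N1 and C4-N7 gone, N1 and N7 leave as dinitrogen. N7-N1 rises to a triple bond. C3-C8 drops to a single bond. C2-C3 rises to a double bond. C8-C4 rises to a double bond. As drawn, from left to right, this step is a retro-Diels-Alder loss of dinitrogen from a 3,6-dihydropyridazine to a diene.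

So I have one saddle point to think about. How high does it stand above the ring? How much does that number depend on the level I read it at? What separates the two sides in energy?

I fix my reference now: the level is B3LYP-D3(BJ)/def2-SVP in the gas phase and the energies are given in electronic energy, unless something else is named; a barrier is counted from the reactant at its lowest located minimum. The saddle point and the minima on both sides were optimised at B3LYP-D3(BJ)/def2-SVP, and every other level is a single point on those geometries.

I take the shifts before any barrier, one functional after another. I begin with the two levels that carry the functional name of the geometry's own level. Going from B3LYP-D3(BJ)/def2-SVP to B3LYP/6-31G(d)//B3LYP-D3(BJ)/def2-SVP, in electronic energy in the gas phase, moves the barrier, counted from the reactant at its lowest located minimum, by 0.2 kcal/mol, which counts as about the same (this shift includes the effect of dropping the dispersion correction). Going from B3LYP-D3(BJ)/def2-SVP to B3LYP/def2-SVP//B3LYP-D3(BJ)/def2-SVP, in electronic energy in the gas phase, moves the barrier, counted from the reactant at its lowest located minimum, by 0.6 kcal/mol, which counts as about the same. Next comes a different functional. Going from B3LYP-D3(BJ)/def2-SVP to M06-2X/6-31G(d)//B3LYP-D3(BJ)/def2-SVP, in electronic energy in the gas phase, raises the barrier, counted from the reactant at its lowest located minimum, by 3.5 kcal/mol. Two more functionals remain, each with a basis set of its own. Going from B3LYP-D3(BJ)/def2-SVP to ωB97M-V/def2-TZVP//B3LYP-D3(BJ)/def2-SVP, in electronic energy in the gas phase, raises the barrier, counted from the reactant at its lowest located minimum, by 4.6 kcal/mol. Going from B3LYP-D3(BJ)/def2-SVP to ωB97X-D/6-311+G(d,p)//B3LYP-D3(BJ)/def2-SVP, in electronic energy in the gas phase, raises the barrier, counted from the reactant at its lowest located minimum, by 4.8 kcal/mol.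

Now I write down the barriers themselves, in that same order of levels, with the geometry's own level at the head. On the geometries optimised at B3LYP-D3(BJ)/def2-SVP, the saddle point's and those of the minima on both sides, the barrier in electronic energy above the reactant at its lowest located minimum in the gas phase comes to 7.4 kcal/mol at B3LYP-D3(BJ)/def2-SVP, 7.3 kcal/mol at B3LYP/6-31G(d), 8.0 kcal/mol at B3LYP/def2-SVP, 10.9 kcal/mol at M06-2X/6-31G(d), 12.0 kcal/mol at ωB97M-V/def2-TZVP and 12.2 kcal/mol at ωB97X-D/6-311+G(d,p).

One question is left: the energy between the ring on the left and the open chain with dinitrogen on the right. I start again from the geometry's own level, where the calculation has a reaction energy in electronic energy between the separate, relaxed molecules of the two sides at B3LYP-D3(BJ)/def2-SVP in the gas phase that comes to -31.0 kcal/mol. Beside it I write a reaction energy in electronic energy between the separate, relaxed molecules of the two sides at B3LYP/6-31G(d)//B3LYP-D3(BJ)/def2-SVP in the gas phase that comes to -33.0 kcal/mol and a reaction energy in electronic energy between the separate, relaxed molecules of the two sides at B3LYP/def2-SVP//B3LYP-D3(BJ)/def2-SVP in the gas phase that comes to -34.0 kcal/mol. The other three levels give a reaction energy in electronic energy between the separate, relaxed molecules of the two sides at M06-2X/6-31G(d)//B3LYP-D3(BJ)/def2-SVP in the gas phase that comes to -31.5 kcal/mol, a reaction energy in electronic energy between the separate, relaxed molecules of the two sides at ωB97M-V/def2-TZVP//B3LYP-D3(BJ)/def2-SVP in the gas phase that comes to -36.6 kcal/mol and a reaction energy in electronic energy between the separate, relaxed molecules of the two sides at ωB97X-D/6-311+G(d,p)//B3LYP-D3(BJ)/def2-SVP in the gas phase that comes to -34.0 kcal/mol.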